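A forecaster could see the drawn structures, the bonds that change, the level of theory, the medium and what was asked. It saw no number of the calculation. The reaction before it is `O=Cc1ccc([C:1]#[N+:4][S-:8])cc1.C[CH:3]=[CH2:6]>>C[C@@H:3]1[C:1](c2ccc(C=O)cc2)=[N:4][S:8][CH2:6]1`. As drawn, from left to right, this step is a 1,3-dipolar cycloaddition of a nitrile sulfide to an alkene. Partner A is `O=Cc1ccc([C:1]#[N+:4][S-:8])cc1`, which bears C1, N4 and S8, and partner B is `[CH2:6]=[CH:3]C`, which bears C3 and C6.

The structures can be read directly. In partner A, C1 carries a benzene ring with an aldehyde group in the para position, and C1 is triple-bonded to N4. N4 is joined to S8, with a formal positive charge on N4 and a formal negative charge on S8. In partner B, C3 carries the methyl group and is double-bonded to the terminal carbon C6. Two bonds form, C1-C3 and S8-C6. C3-C6 drops to a single bond, and C1-N4 is drawn as a double bond on the product side. The product is a five-membered ring containing carbon, nitrogen and sulfur, with the aryl group and the methyl group on neighbouring ring carbons.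

The forecaster reasoned that the aryl group with its para aldehyde would lower the empty orbital of partner A. It expected the filled orbital of partner B to donate mainly into C1. The forecaster argued that the methyl group on C3 would add a little to the barrier. The forecaster judged nitrile sulfides rather reactive and derived its figure for the barrier from that judgement. For the saddle point, the forecaster reasoned that C1-C3 would carry the dominant orbital interaction and would be the closer of the two contacts. The larger and more diffuse sulfur atom should leave S8-C6 still long at that point. The forecaster thought the step strongly exothermic because two new single bonds replace two pi bonds and a stable ring forms. It concluded that the transition state would be early, with both forming bonds still distant from their final lengths.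

The calculation begins with the frontier orbitals of the separate molecules. Partner A has the HOMO of partner A at -6.1 eV at B3LYP-D3(BJ)/def2-SVP and the LUMO of partner A at -2.9 eV at B3LYP-D3(BJ)/def2-SVP. Partner B has the HOMO of partner B at -7.0 eV at B3LYP-D3(BJ)/def2-SVP and the LUMO of partner B at 0.4 eV at B3LYP-D3(BJ)/def2-SVP. Between the two molecules, the gap from the HOMO of partner A to the LUMO of partner B at B3LYP-D3(BJ)/def2-SVP, 6.5 eV, is larger than the gap from the HOMO of partner B to the LUMO of partner A at B3LYP-D3(BJ)/def2-SVP, 4.1 eV.

Energies come next. For all of them, barriers are counted from the separated molecules; unless something else is named they are given in electronic energy, in the gas phase, at ωB97M-V/def2-TZVP//B3LYP-D3(BJ)/def2-SVP. The calculation finds a 10.2 kcal/mol barrier in electronic energy above the separated molecules at ωB97M-V/def2-TZVP//B3LYP-D3(BJ)/def2-SVP in the gas phase. The blind forecast of 13.0 kcal/mol for the barrier in electronic energy above the separated molecules at ωB97M-V/def2-TZVP//B3LYP-D3(BJ)/def2-SVP in the gas phase lies 2.8 kcal/mol over the calculated value. Across the whole step, the two sides of the equation are separated by a reaction energy in electronic energy between the separate, relaxed molecules of the two sides at ωB97M-V/def2-TZVP//B3LYP-D3(BJ)/def2-SVP in the gas phase that comes to -53.2 kcal/mol.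

The geometry of the new ring starts with the carbon-carbon contact. The path offers C1-C3 measuring 1.53 Å at the product end of the path, and its optimised saddle point has C1-C3 measuring 2.28 Å at the transition state. The forecast of 2.25 Å for C1-C3 is 0.03 Å shorter than the calculated value and counts as a hit. The sulfur-carbon contact has S8-C6 measuring 1.85 Å at the product end of the path, and the same saddle point has S8-C6 measuring 2.72 Å at the transition state. The forecast of 2.60 Å for S8-C6 is 0.12 Å shorter than the calculated value and counts as a hit.

Electronic structure is the remaining question. Here, by bond order is meant the Wiberg bond order in the IAO basis, by charge the IAO charge, at B3LYP-D3(BJ)/def2-SVP. The sulfur atom shows a charge of -0.07 e on S8 at the reactant end of the path and a charge of 0.07 e on S8 at the transition state. For the two molecules as wholes, the computed structure has a net charge of 0.00 e on partner A at the transition state and a net charge of 0.00 e on partner B at the transition state. The two bonds present in the reactants appear as C1-N4 with a bond order of 2.09 at the transition state and C3-C6 with a bond order of 1.66. The two new bonds appear as C1-C3 with a bond order of 0.28 and S8-C6 with a bond order of 0.26. Along the path the bonds change in one stage. C1-C3 has covered 28% of the way to its product bond order at the transition state, and S8-C6 has covered 27% of the way to its product bond order. On average the two forming bonds stand at 27% of their change in bond order. The blind forecast that the transition state would be early holds: the saddle point is early.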